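`C[C:9](C)=[CH2:8].C[C:3](=[O:10])[O:2][OH:7]>>C[C:9]1(C)[CH2:8][O:7]1.C[C:3]([OH:10])=[O:2]`

`C[C:9](CO)=[CH2:8].C[C:3](=[O:10])[O:2][OH:7]>>C[C@@:9]1(CO)[CH2:8][O:7]1.C[C:3]([OH:10])=[O:2]`

The two reactions shown share their class: either one, taken from left to right as drawn, is an epoxidation of an alkene by a peracid (the Prilezhaev reaction).

Same in both, the methyl member and the hydroxymethyl member: peracetic acid stands on the left-hand side, acetic acid on the right-hand side, and the alkene on the left has C8, a terminal methylene, and C9, which carries one methyl group whatever the member. On the right-hand side an epoxide stands where the left has the alkene: a three-membered ring of two carbons and one oxygen. Its oxygen is O7, on the left-hand side the hydroxyl end of the peroxy group. Three bonds are new on the right-hand side: C8-O7, C9-O7 and H7-O10. Two are lost: O7-H7 and O7-O2. C8-C9 drops to a single bond, C3-O10 drops to a single bond, and O2-C3 rises to a double bond. The one changed group stands on C9, an atom whose bonds change: methyl in the methyl member, hydroxymethyl in the hydroxymethyl member. On the left-hand side it is attached to the alkene carbon, on the right-hand side to the ring carbon. The hydroxyl oxygen of the hydroxymethyl group sits further off on each side, two bonds from C9.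

Lower means more negative or less positive, and a lower member is named only where the two differ by more than 1.0 kcal/mol; what is compared throughout is the electronic reaction energy at B3LYP-D3(BJ)/def2-SVP; right-hand side less left-hand side, taken between the separate, relaxed molecules of the two sides: that is either member's reaction energy; structures are not part of the comparison: reactants and products are the gas-phase ones in both media.

The reaction energies in the gas phase are -49.0 kcal/mol (the methyl member) and -52.0 kcal/mol (the hydroxymethyl member); the two differ by 3.0 kcal/mol, with the hydroxymethyl member the lower.

Taken in a conductor-like polarizable continuum model of acetonitrile, the reaction energy is -51.7 kcal/mol in the methyl member's case and -53.1 kcal/mol in the hydroxymethyl member's; the two differ by 1.4 kcal/mol, with the hydroxymethyl member the lower.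

Subtracting the methyl member's reaction energy from the hydroxymethyl member's gives the energy of a formal exchange: the hydroxymethyl member's reaction forwards, the methyl member's backwards.

On going from the gas phase to the conductor-like model of acetonitrile the reaction energy of the methyl member shifts by -2.7 kcal/mol, the one of the hydroxymethyl member by -1.1 kcal/mol; that takes the difference from -3.0 kcal/mol to -1.4 kcal/mol: a change of 1.6 kcal/mol.

From 412 reactions of this class 570 pairs were formed and counted: by size, reaction energies shift by 2.7 kcal/mol in the median and differences change by 0.3 kcal/mol; eight in ten differences change by no more than 0.8 kcal/mol; ranking is possible in the gas phase for 314 pairs: in the conductor-like model of acetonitrile the ranking comes out the same in 288, opposite in none, too close to call in 26; that count includes this pair.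

Looking ahead to the next pair of this class, no correction is applied: the difference in the gas phase is taken over in the conductor-like model of acetonitrile, and eight times out of ten that misses by 0.8 kcal/mol or less; the ranking is kept in 288 of 314 ranked pairs; the 0.3 kcal/mol of a difference compares with 2.7 kcal/mol for a reaction energy on its own: at least double; whether the continuum model is right in itself, these counts do not say.

Carried over unchanged, this pair's difference would be off by 1.6 kcal/mol, outside the 0.8 kcal/mol allowed; the hydroxymethyl member stays the lower member, in the gas phase and in the conductor-like model of acetonitrile.

How often such an estimate holds was counted on some computed cases of the class; for further cases it may hold less often.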